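Three methyl groups sit on the reacting atoms of this molecule, `C/[N:6]=[C:9](\C)[C:2](C)=[C:5]=O`: one on N6, one on C9 and one on C2. And C5? It carries no methyl group; its neighbours are C2 and an oxygen, with a double bond to each. Read along the chain and you meet N6, C9, C2 and C5 in that sequence: a double bond between N6 and C9, a single bond between C9 and C2, a double bond between C2 and C5. What are you holding, then? An imine and a ketene in one molecule, with the imine carbon C9 joined to the ketene carbon C2. Here is the step as drawn: `C/[N:6]=[C:9](\C)[C:2](C)=[C:5]=O>>C[N:6]1[C:5](=O)[C:2](C)=[C:9]1C`. A class means here the same pattern of bonds that form, break or change their order, between the same elements; its members are steps of two public data sets, computed anew.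

Which atoms meet? N6 and C5, the two ends of that chain. N6-C5 forms, and it is the one bond that forms; nothing breaks, and no atom enters or leaves, so reactant and product are isomers. What becomes of the three bonds that link N6 to C5 along the chain? Each changes its order. C2-C5 drops to a single bond. C9-C2 rises to a double bond. C9-N6 drops to a single bond. The double bond to oxygen at C5 stands in both structures, and so does each methyl group on its atom. At the saddle point the reacting atoms form a ring of four atoms.

What is new in the product? A four-membered ring, a lactam, closed through N6-C5, with C5 as its carbonyl carbon and a double bond inside the ring between C2 and C9. N6 now bears three single bonds: to its methyl group, to C5 and to C9.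

On geometries from B3LYP-D3(BJ)/def2-SVP throughout: electronic energies in the gas phase, with barriers from the minimum at the reactant end of the path. The barrier of this step: 15.0 kcal/mol at M06-2X/def2-TZVP; 13.2 kcal/mol at ωB97M-V/def2-TZVP; the move, -1.8 kcal/mol. Of its class 261 steps are computed alike: for them that move has a median of -1.6 kcal/mol, and eight of ten lie between -2.2 kcal/mol and -1.2 kcal/mol: this step lies inside that span. The barrier at M06-2X/def2-TZVP with the class's median added came within 0.6 kcal/mol of the barrier at ωB97M-V/def2-TZVP in eight of ten or more of these steps: allow for as much on a next step of the class. For this step the sum is 13.4 kcal/mol and the barrier at ωB97M-V/def2-TZVP 13.2 kcal/mol: 0.2 kcal/mol apart, within the allowance; without the median added the miss is 1.8 kcal/mol; this step is one of the 261 steps counted.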